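`COC(=O)C[c:11]1[n:9][n:10][cH:7][n:5][n:3]1.C[CH:1]=[CH2:6]`

Start with the drawing. Ring carbon C11 carries a methylene that leads on to a methyl ester, ring carbon C7 carries a hydrogen, and four nitrogens, N3, N5, N9 and N10, fill the other places of the six-membered ring. On the alkene, C1 bears a methyl group and C6 is a bare methylene end. The reaction as drawn is `COC(=O)C[c:11]1[n:9][n:10][cH:7][n:5][n:3]1.C[CH:1]=[CH2:6]>>COC(=O)C[C@:11]12[N:9]=[N:10][C@H:7]([N:5]=[N:3]1)[CH2:6][C@H:1]2C`. The step drawn here, read from left to right, is a Diels-Alder reaction of an azine with an alkene or allene. Two bonds form, C11-C1 and C7-C6. C1-C6 drops to a single bond. N3-N5 rises to a double bond, and so does N9-N10. The product is a bicycle with two azo bridges and a two-carbon bridge between C11 and C7.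

How hard should that be? The forecaster reasoned that the four nitrogens would make the ring a good acceptor. It reasoned that an ester one carbon removed from the ring would pull on it weakly. The forecaster judged that propene would be a poor donor. It expected a moderate gap between the filled orbital of the alkene and the empty orbital of the ring. The forecaster thought that joining the methyl-bearing carbon to the substituted ring carbon would add a little to the barrier. For the overall energy, it reasoned that swapping two pi bonds for two sigma bonds would pay. It expected the ring to give up a weak stabilisation, and it expected the bicyclic adduct with its two azo groups to hand back part of the gain.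

Now for the figures. The setting, unless another is named: electronic energy, ωB97M-V/def2-TZVP//B3LYP-D3(BJ)/def2-SVP, the gas phase, with a barrier measured from the separated molecules. The climb to the saddle point comes to a barrier of 13.4 kcal/mol at ωB97M-V/def2-TZVP//B3LYP-D3(BJ)/def2-SVP in the gas phase, in electronic energy, above the separated molecules. The blind forecast of 19.0 kcal/mol for the barrier in electronic energy above the separated molecules at ωB97M-V/def2-TZVP//B3LYP-D3(BJ)/def2-SVP in the gas phase was 5.6 kcal/mol too high.

A chemist planning a reaction will want to know which kind of energy that figure is. The first correction gives a barrier of 15.9 kcal/mol at ωB97M-V/def2-TZVP//B3LYP-D3(BJ)/def2-SVP in the gas phase, in electronic energy with zero-point energy, above the separated molecules. The next kind gives a barrier of 14.6 kcal/mol at ωB97M-V/def2-TZVP//B3LYP-D3(BJ)/def2-SVP in the gas phase, in enthalpy, above the separated molecules. The figure that goes into a rate expression counts heat and entropy alike in the cost of reaching the top of the pass. For this step the calculation has a barrier of 30.4 kcal/mol at ωB97M-V/def2-TZVP//B3LYP-D3(BJ)/def2-SVP in the gas phase, in free energy (harmonic, 1 atm), above the separated molecules. A different handling of the softest motions gives a barrier of 30.0 kcal/mol at ωB97M-V/def2-TZVP//B3LYP-D3(BJ)/def2-SVP in the gas phase, in free energy (low modes after Grimme, 1 atm), above the separated molecules. Changing the standard state gives a barrier of 28.5 kcal/mol at ωB97M-V/def2-TZVP//B3LYP-D3(BJ)/def2-SVP in the gas phase, in free energy (harmonic, 1 M), above the separated molecules. Both changes at once give a barrier of 28.1 kcal/mol at ωB97M-V/def2-TZVP//B3LYP-D3(BJ)/def2-SVP in the gas phase, in free energy (low modes after Grimme, 1 M), above the separated molecules.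

Where does the step lead? The path ends with a -21.0 kcal/mol reaction energy at ωB97M-V/def2-TZVP//B3LYP-D3(BJ)/def2-SVP in the gas phase, in electronic energy, between the minima at the two ends of the path. The geometry level has a -16.5 kcal/mol reaction energy at B3LYP-D3(BJ)/def2-SVP in the gas phase, in electronic energy, between the minima at the two ends of the path. The adduct stands at a -27.6 kcal/mol reaction energy at ωB97M-V/def2-TZVP//B3LYP-D3(BJ)/def2-SVP in the gas phase, in electronic energy, between the separate, relaxed molecules of the two sides. The blind forecast of -14.0 kcal/mol for the reaction energy in electronic energy between the separate, relaxed molecules of the two sides at ωB97M-V/def2-TZVP//B3LYP-D3(BJ)/def2-SVP in the gas phase was 13.6 kcal/mol too high.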